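A: Read the reactant `[N:3]#[C:8][O:1][CH2:2]/[CH:7]=[CH:9]/c1ccco1` as drawn. A furan ring sits on C9, the alkene C7-C9 links it to the methylene carbon C2, and C2 carries the cyanate oxygen O1, which is bound to C8 of the cyano group.
B: And the product?
A: It is `[CH2:2]=[CH:7][C@@H:9]([N:3]=[C:8]=[O:1])c1ccco1`. N3-C9 forms and O1-C2 breaks. The furan now stands on a saturated carbon next to a vinyl group, and that carbon bears the isocyanate group. The reacting atoms form a ring of six atoms at the transition state.
B: What would one say from the structures alone?
A: The forecaster reasoned that the isocyanate should be much more stable than the cyanate. It reasoned that the product should give up the conjugation between alkene and furan, so that the energy released would be cut somewhat. For the barrier, the forecaster expected a facile shift. It thought that the furan on C9 should stabilise positive character there as the carbon-oxygen bond stretches.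
B: Then fix the convention.
A: Here it is: what follows is electronic energy at ωB97M-V/def2-TZVP on geometries from B3LYP-D3(BJ)/def2-SVP in the gas phase wherever nothing else is named, with each barrier counted from the reactant at its lowest located minimum. For the climb to the saddle point the calculation gives a barrier in electronic energy above the reactant at its lowest located minimum at ωB97M-V/def2-TZVP//B3LYP-D3(BJ)/def2-SVP in the gas phase that comes to 17.7 kcal/mol.
B: Against that value?
A: The blind forecast of 20.0 kcal/mol for the barrier in electronic energy above the reactant at its lowest located minimum at ωB97M-V/def2-TZVP//B3LYP-D3(BJ)/def2-SVP in the gas phase came out 2.3 kcal/mol too high.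
B: How does the energy of the whole step come out?
A: The two sides are separated by a reaction energy of -21.6 kcal/mol in electronic energy between the separate, relaxed molecules of the two sides at ωB97M-V/def2-TZVP//B3LYP-D3(BJ)/def2-SVP in the gas phase. On this quantity, the blind forecast of -17.0 kcal/mol for the reaction energy in electronic energy between the separate, relaxed molecules of the two sides at ωB97M-V/def2-TZVP//B3LYP-D3(BJ)/def2-SVP in the gas phase came out 4.6 kcal/mol too high.
B: Does the starting point of the count matter?
A: The path's own end is another starting point, and from it one finds a barrier in electronic energy above the minimum at the reactant end of the path at ωB97M-V/def2-TZVP//B3LYP-D3(BJ)/def2-SVP in the gas phase that comes to 17.7 kcal/mol.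
B: What do the other levels give on the same geometries?
A: Side by side, with the saddle point and the minima on both sides kept as optimised at B3LYP-D3(BJ)/def2-SVP, the barrier in electronic energy above the reactant at its lowest located minimum in the gas phase comes to 12.1 kcal/mol at B3LYP-D3(BJ)/def2-SVP, 19.8 kcal/mol at M06-2X/6-311+G(d,p), 13.7 kcal/mol at PBE0-D3(BJ)/def2-TZVP and 17.7 kcal/mol at ωB97M-V/def2-TZVP.
B: And the shifts against the geometry's own level?
A: For one functional, in electronic energy in the gas phase, the change from B3LYP-D3(BJ)/def2-SVP to M06-2X/6-311+G(d,p)//B3LYP-D3(BJ)/def2-SVP raises the barrier, counted from the reactant at its lowest located minimum, by 7.7 kcal/mol. For the other, in electronic energy in the gas phase, the change from B3LYP-D3(BJ)/def2-SVP to PBE0-D3(BJ)/def2-TZVP//B3LYP-D3(BJ)/def2-SVP raises the barrier, counted from the reactant at its lowest located minimum, by 1.6 kcal/mol.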